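`[CH:3]#[N+:7][S-:1].[CH2:6]=[O:4]`

Bonds to make: C3-O4 and S1-C6, in `[CH:3]#[N+:7][S-:1].[CH2:6]=[O:4]>>[CH:3]1=[N:7][S:1][CH2:6][O:4]1`. Nothing is drawn as breaking outright: O4-C6 drops to a single bond, and C3-N7 is drawn triple on the left and double on the right.

One partner is `[CH:3]#[N+:7][S-:1]`, a chain of three heavy atoms, C3, N7 and S1. C3 carries one hydrogen and is triple-bonded to N7. N7 has the formal plus charge, S1 the formal minus charge, and a single bond joins the two. C3 and S1 are the two ends of the chain. The other partner is `[CH2:6]=[O:4]`: C6 carries two hydrogens and is double-bonded to O4. Each end of the chain takes one atom of the carbonyl group: C3 bonds to O4, S1 bonds to C6. That pairs carbon with oxygen on one side and sulfur with carbon on the other.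

On the right stands `[CH:3]1=[N:7][S:1][CH2:6][O:4]1`, a five-membered ring with no formal charges. Going round it: C3, N7, S1, C6, O4, and back to C3. The double bond in the ring is C3-N7. O4 ends up with two single bonds, one to C3 and one to C6. S1 also has two single bonds, one to N7 and one to C6. C3 keeps its hydrogen, C6 keeps both of its hydrogens, and no hydrogen moves.

The step drawn here, read from left to right, is a 1,3-dipolar cycloaddition of a nitrile sulfide to a carbonyl group.

Conventions for these notes: unless something else is named, an energy here is an electronic energy at B3LYP-D3(BJ)/def2-SVP in the gas phase, and a barrier is counted from the complex of the two partners. By bond order is meant the Wiberg bond order in the IAO basis, by charge the IAO charge.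

Two distances to track, C3-O4 and S1-C6, with their bond orders. 2% into the stretch of the path in which the bonds change, the electronic energy at B3LYP-D3(BJ)/def2-SVP in the gas phase stands at 2.2 kcal/mol above the complex of the two partners; C3-O4 is 2.48 Å long (bond order 0.05), S1-C6 is 2.86 Å long (0.13).

Where does the transition state lie? The transition state lies at 41% of the stretch of the path in which the bonds change. Judged by how far the bond changes have come, the transition state is early.

How high does it stand? The calculation gives an 8.0 kcal/mol barrier in electronic energy above the complex of the two partners at B3LYP-D3(BJ)/def2-SVP in the gas phase. Right beside it comes a 9.2 kcal/mol barrier in electronic energy above the complex of the two partners at ωB97M-V/def2-TZVP//B3LYP-D3(BJ)/def2-SVP in the gas phase. The path has a single stage.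

Back to C3 and O4, then S1 and C6, beyond the saddle point. 73% into the stretch of the path in which the bonds change, the electronic energy at B3LYP-D3(BJ)/def2-SVP in the gas phase stands at 7.2 kcal/mol below the complex of the two partners; C3-O4 is 1.56 Å long (bond order 0.81), S1-C6 is 2.37 Å long (0.73). The point at 73% of that stretch is not the path's end: its energy stands 25.2 kcal/mol above the minimum at the product end of the path. The step comes out with a reaction energy of -32.4 kcal/mol in electronic energy between the minima at the two ends of the path at B3LYP-D3(BJ)/def2-SVP in the gas phase. On the same geometries the more reliable ωB97M-V/def2-TZVP puts this step's reaction energy about 7 kcal/mol lower than B3LYP-D3(BJ)/def2-SVP does, which would make it about -39 kcal/mol.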